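`CC(=O)c1ccc([C:3]2=[C:5](Cl)[C:1](=[O:7])[C:8](=[O:2])[O:4]2)cc1>>CC(=O)c1ccc([C:3]([C:5](Cl)=[C:1]=[O:7])=[O:4])cc1.[C-:8]#[O+:2]`

`COC(=O)C[C:3]1=[C:5](Cl)[C:1](=[O:7])[C:8](=[O:2])[O:4]1>>COC(=O)C[C:3]([C:5](Cl)=[C:1]=[O:7])=[O:4].[C-:8]#[O+:2]`

Each of the two reactions drawn here, read from left to right, is a loss of carbon monoxide from a furan-2,3-dione to an alpha-oxoketene.

Both members share one reacting core, a five-membered ring of four carbons and one oxygen. Going round it from the ring oxygen O4, C3 is joined by a double bond to C5, which bears a chlorine; C5 is joined to C1, which carries the carbonyl oxygen O7; C1 is joined to C8, which carries the carbonyl oxygen O2; and C8 closes the ring to O4. In both reactions two bonds break, O4-C8 and C8-C1, and no bond forms. This cuts C8 and O2 out of the ring. The remaining atoms open into a chain: O4-C3 rises to a double bond, C5-C3 drops to a single bond, and C1-C5 rises to a double bond; in the departing fragment, C8-O2 rises to a triple bond.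

The one group that is changed stands on C3. In the 4-acetylphenyl member it is a benzene ring, bonded to C3 through one ring carbon and bearing an acetyl group at the ring position opposite that carbon. In the (methoxycarbonyl)methyl member it is a methylene carbon, bonded to C3 and bearing a methyl ester group. C3 is an end of neither breaking bond; it is the neighbour of O4, which loses its bond to C8. Each member gives carbon monoxide, made of C8 and O2, and an alpha-oxoketene, in which C3 carries the changed group and O4 as a ketone carbonyl, and the ketene unit runs through C5, C1 and O7, with the chlorine on C5.

The barriers are given in electronic energy, in the gas phase; gaps of 1.0 kcal/mol or less are left uncalled; the two barriers have the same kind of zero: the reactant at its lowest located minimum; no structure is optimised anew for either level: the geometries are those of B3LYP-D3(BJ)/def2-SVP.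

The 4-acetylphenyl member comes to a barrier of 34.4 kcal/mol at M06-2X/def2-TZVP, the (methoxycarbonyl)methyl member to one of 30.4 kcal/mol; the (methoxycarbonyl)methyl member's is the lower by 4.0 kcal/mol.

For the 4-acetylphenyl member the barrier at ωB97M-V/def2-TZVP is 32.6 kcal/mol, for the (methoxycarbonyl)methyl member it is 29.4 kcal/mol: the (methoxycarbonyl)methyl member has the lower barrier, by 3.2 kcal/mol.

Between M06-2X/def2-TZVP and ωB97M-V/def2-TZVP the two barriers move by -1.8 kcal/mol (the 4-acetylphenyl member) and -1.0 kcal/mol (the (methoxycarbonyl)methyl member); taken as the (methoxycarbonyl)methyl member's barrier less the 4-acetylphenyl member's, the gap is -4.0 kcal/mol at M06-2X/def2-TZVP and -3.2 kcal/mol at ωB97M-V/def2-TZVP, a move of 0.8 kcal/mol.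

Taking the counted pairs of the class together, 345 pairs of 238 reactions, the median size of a barrier's move is 1.2 kcal/mol, that of a gap's move 0.2 kcal/mol; 0.6 kcal/mol or less is the move of eight gaps in ten; counted over the 196 pairs whose gap is called at M06-2X/def2-TZVP: the same order at ωB97M-V/def2-TZVP in 186, the other order in none, too close to call in 10; the count takes in this pair too.

Should a further pair of this class come up, the gap at ωB97M-V/def2-TZVP is usually found within 0.6 kcal/mol of the gap at M06-2X/def2-TZVP; against a gap's 0.2 kcal/mol, a barrier's own median move is 1.2 kcal/mol: twice as much or more; none of these numbers says how accurate either level is.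

This pair's gap moves by 0.8 kcal/mol, beyond the allowance of 0.6 kcal/mol; and the order stands: the lower barrier is the (methoxycarbonyl)methyl member's at M06-2X/def2-TZVP and at ωB97M-V/def2-TZVP.

How often such an estimate holds was counted on some computed cases of the class; for further cases it may hold less often.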